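The structures as drawn come first: `c1c(Cl)cc(c2nc(NC)sc12)Cn1c(C)cc([C:6]([O-:7])=O)n1.C([CH2:9][Br:5])=C>>s1c2cc(cc(Cn3nc([C:6](=O)[O:7][CH2:9]C=C)cc3C)c2nc1NC)Cl.[Br-:5]`. O7 is an oxygen of the carboxylate group, whose carbon C6 sits on a pyrazole ring. That ring carries a methyl group and, on a nitrogen, a methylene link to a chlorinated benzothiazole bearing a methylamino group. In the allyl bromide, C9 is a methylene carbon that carries Br5 and stands next to a vinyl group.

Which bonds change? O7-C9 forms and C9-Br5 breaks. The products are an allyl ester and bromide. In kind, the step is a halide displacement at carbon by a carboxylate.

What would one expect from these groups? The forecaster pictured a moderately good nucleophile with its charge spread over two oxygens. It expected bromide to be an excellent leaving group. It reasoned that the vinyl pi system should stabilise the transition state by overlap with the bonds changing at C9. The forecaster thought these features should keep the barrier below that of a comparable saturated primary bromide. The forecaster reasoned that a strongly exothermic step should have a somewhat early transition state. It expected the hard oxygen nucleophile to need a fairly close approach to C9 even so.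

How long are the two bonds in the calculated structures? The calculation yields C9-Br5 of length 1.99 Å at the path's start and an O7-C9 distance of 1.45 Å at the path's product end. The optimised saddle point shows 2.15 Å for O7-C9 and 2.45 Å for C9-Br5 at the transition state, with an angle O7-C9-Br5 of 160° at the saddle. The blind forecast of 2.05 Å for O7-C9 at the saddle point proved 0.10 Å too short. On the bond to bromine, the guess of 2.32 Å for C9-Br5 proved 0.13 Å too short.

The charges and the Wiberg bond orders are from GFN2-xTB. On that footing the saddle point has O7-C9 with a bond order of 0.24 in the transition structure, C9-Br5 with a bond order of 0.50 and C6-O7 with a bond order of 1.39.

Which partner gives up charge? The substrate has given up charge at the saddle point, and the allyl bromide has taken up charge at the saddle point.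

How high is the step? The energies and structures come from OrbMol v2, a neural network potential. Barriers start from the partners' complex, in gas-phase electronic energy, if nothing else is said. This step has an 11.2 kcal/mol barrier. The blind guess of 12.0 kcal/mol for the barrier ended up 0.8 kcal/mol too high. The path started from a single starting conformer. The potential stands in for ωB97M-V in def2-TZVPD.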